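Begin with what you can read off the drawing: `Clc1ccccc1[N:7]=[N+:6]=[N-:3].N#CC[CH:8]=[CH2:5]>>N#CC[C@@H:8]1[N:3]=[N:6][N:7](c2ccccc2Cl)[CH2:5]1`. On the left, N7 carries a benzene ring with a chlorine atom on the ring carbon next to the point of attachment; N6 stands in the middle of the azide chain and N3 at its open end. In the alkene, C5 is a bare methylene end, while C8 carries one hydrogen and a cyanomethyl group. What has to happen? N7-C5 forms and N3-C8 forms, so the azide chain and the two alkene carbons close into a five-membered ring as drawn, with the chlorophenyl group on N7 and the cyanomethyl group on C8.

The step drawn here, read from left to right, is a 1,3-dipolar cycloaddition of an azide to an alkene.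

Where does the geometry come from? The saddle point and the minima on both sides were optimised at B3LYP-D3(BJ)/def2-SVP in gas phase, and every other level you meet here is a single point on those geometries. At the saddle point, the reacting atoms form a ring of five atoms. Now two questions are open. How high is the barrier, and how far does that number differ from level to level? And what does each level give for the reaction energy?

Unless something else is named, an energy here is an electronic energy at B3LYP-D3(BJ)/def2-SVP in the gas phase and a barrier is counted from the separated molecules. For this azide and this alkene, the calculation gives a barrier of 11.2 kcal/mol at B3LYP-D3(BJ)/def2-SVP in the gas phase, in electronic energy, above the separated molecules. The step as a whole comes with a -29.0 kcal/mol reaction energy at B3LYP-D3(BJ)/def2-SVP in the gas phase, in electronic energy, between the separate, relaxed molecules of the two sides.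

Take the other levels one by one, beginning with B3LYP/6-31G(d). Here you find a barrier of 17.9 kcal/mol at B3LYP/6-31G(d)//B3LYP-D3(BJ)/def2-SVP in the gas phase, in electronic energy, above the separated molecules. Beside it stands a -24.2 kcal/mol reaction energy at B3LYP/6-31G(d)//B3LYP-D3(BJ)/def2-SVP in the gas phase, in electronic energy, between the separate, relaxed molecules of the two sides. Going from B3LYP-D3(BJ)/def2-SVP to B3LYP/6-31G(d)//B3LYP-D3(BJ)/def2-SVP, in electronic energy in the gas phase, raises the barrier, counted from the separated molecules, by 6.7 kcal/mol.

And with the dispersion term added, at B3LYP-D3(BJ)/6-31G(d)? On those geometries you now find a barrier of 9.5 kcal/mol at B3LYP-D3(BJ)/6-31G(d)//B3LYP-D3(BJ)/def2-SVP in the gas phase, in electronic energy, above the separated molecules. For the whole step you get a -31.9 kcal/mol reaction energy at B3LYP-D3(BJ)/6-31G(d)//B3LYP-D3(BJ)/def2-SVP in the gas phase, in electronic energy, between the separate, relaxed molecules of the two sides. Going from B3LYP-D3(BJ)/def2-SVP to B3LYP-D3(BJ)/6-31G(d)//B3LYP-D3(BJ)/def2-SVP, in electronic energy in the gas phase, lowers the barrier, counted from the separated molecules, by 1.7 kcal/mol.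

Now for another functional, at PBE0-D3(BJ)/def2-TZVP. The calculation there has a barrier of 13.9 kcal/mol at PBE0-D3(BJ)/def2-TZVP//B3LYP-D3(BJ)/def2-SVP in the gas phase, in electronic energy, above the separated molecules. The two sides of the step are separated by a -32.3 kcal/mol reaction energy at PBE0-D3(BJ)/def2-TZVP//B3LYP-D3(BJ)/def2-SVP in the gas phase, in electronic energy, between the separate, relaxed molecules of the two sides. Going from B3LYP-D3(BJ)/def2-SVP to PBE0-D3(BJ)/def2-TZVP//B3LYP-D3(BJ)/def2-SVP, in electronic energy in the gas phase, raises the barrier, counted from the separated molecules, by 2.7 kcal/mol.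

What remains? One level remains, ωB97X-D/def2-TZVP. On the same geometries you arrive at a barrier of 19.5 kcal/mol at ωB97X-D/def2-TZVP//B3LYP-D3(BJ)/def2-SVP in the gas phase, in electronic energy, above the separated molecules. With it goes a -30.1 kcal/mol reaction energy at ωB97X-D/def2-TZVP//B3LYP-D3(BJ)/def2-SVP in the gas phase, in electronic energy, between the separate, relaxed molecules of the two sides. Going from B3LYP-D3(BJ)/def2-SVP to ωB97X-D/def2-TZVP//B3LYP-D3(BJ)/def2-SVP, in electronic energy in the gas phase, raises the barrier, counted from the separated molecules, by 8.3 kcal/mol.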